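`O=c1o[cH:4][c:5](C(F)(F)F)[cH:1][cH:2]1.[CH:3]#[CH:6]>>O=C1O[C@@H:4]2[C:5](C(F)(F)F)=[CH:1][C@H:2]1[CH:3]=[CH:6]2`

`O=c1o[cH:4][c:5](C(F)(F)F)[cH:1][cH:2]1.c1coc([C:6]#[CH:3])n1>>O=C1O[C@@H:4]2[C:5](C(F)(F)F)=[CH:1][C@H:2]1[CH:3]=[C:6]2c1ncco1`

The pair shown is made of two reactions of a single class: from left to right as drawn, a Diels-Alder reaction of a 2-pyrone with an alkyne each time.

The single change between the two structures stands on C6: the hydrogen member has a hydrogen atom there, the oxazol-2-yl member an oxazol-2-yl group.

Two molecules stand on the left-hand side of each reaction. One is the same pyrone in both members, a ring of five carbons and one oxygen. Its ring oxygen is bonded to C4 and to the carbonyl carbon, the carbonyl carbon is bonded to C2, and C5, between C4 and C1, carries a trifluoromethyl group. The other molecule is an alkyne with the triple bond C3-C6. One bicyclic molecule stands on the right-hand side, with the carbonyl carbon and the ring oxygen forming a bridge between C2 and C4.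

Two bonds form in both members: C2-C3 and C4-C6. No two atoms bonded on the left-hand side come apart on the right-hand side. C2-C1 drops to a single bond, and C5-C4 drops to a single bond. C1-C5 rises to a double bond. C3-C6 is a triple bond on the left-hand side and a double bond on the right-hand side.

In the oxazol-2-yl member, the changed group stands on C6 on both sides, directly on an atom whose bonds change. C3, the neighbouring atom, is the alkyne carbon of the other new bond.

A reaction energy is, for both members, the difference between the separate, relaxed molecules of the two sides, left-hand side subtracted from right-hand side; structures are not part of the comparison: reactants and products are those of B3LYP-D3(BJ)/def2-SVP, and so are the harmonic frequencies; which member has the lower, that is the more negative, reaction energy is said only for differences above 1.0 kcal/mol; what is compared throughout is the reaction energy at B3LYP-D3(BJ)/def2-SVP in the gas phase; zero-point correction means adding, for each molecule, the energy that its harmonic vibrations keep at absolute zero.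

For the reaction energy in electronic energy the calculation returns -39.7 kcal/mol for the hydrogen member and -44.7 kcal/mol for the oxazol-2-yl member; the difference comes to 5.0 kcal/mol, and the lower value belongs to the oxazol-2-yl member.

In the zero-point-corrected energy the hydrogen member shows a reaction energy of -34.6 kcal/mol, the oxazol-2-yl member one of -40.3 kcal/mol; the oxazol-2-yl member's reaction energy is the lower of the two, by 5.7 kcal/mol.

Subtracting the hydrogen member's reaction energy from the oxazol-2-yl member's gives the energy of a formal exchange: the oxazol-2-yl member's reaction forwards, the hydrogen member's backwards.

As the kind of energy changes, the hydrogen member's reaction energy shifts by +5.1 kcal/mol, the oxazol-2-yl member's by +4.4 kcal/mol; the difference was -5.0 kcal/mol and becomes -5.7 kcal/mol: a change of 0.7 kcal/mol.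

For 533 pairs from 315 reactions of the class, by size, reaction energies shift by 4.2 kcal/mol in the median and differences change by 0.2 kcal/mol; eight in ten differences change by no more than 0.6 kcal/mol; 414 pairs can be ranked in electronic energy, and in the zero-point-corrected energy the ranking is unchanged in 393, reversed in none and lost, as too close, in 21; that count includes this pair.

On a further pair from this class, the difference in electronic energy is kept as the estimate in the zero-point-corrected energy, with 0.6 kcal/mol either way covering eight cases out of ten; the lower member stays the lower in 393 of 414 pairs that can be ranked; for a single reaction energy the median shift is 4.2 kcal/mol, two times the difference's 0.2 kcal/mol or more; whether the harmonic treatment is right in itself, these counts do not say.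

This pair: a change of 0.7 kcal/mol in the difference, outside the 0.6 kcal/mol that covers eight pairs in ten; the oxazol-2-yl member stays the lower member, in electronic energy and in the zero-point-corrected energy.

How often such an estimate holds was counted on some computed cases of the class; for further cases it may hold less often.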